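Read the left side of `C/[C:9]([CH-:6][N+:5](c1ccncc1)=[CH2:10])=[C:8](\C)[CH3:4]>>C/[C:9](=[CH:6]/[N:5](c1ccncc1)[CH3:10])[C:8](C)=[CH2:4]` from the nitrogen outward. N5 carries a formal positive charge and a pyridine ring, and it is double-bonded to C10, a methylene end. Its other neighbour, C6, carries the formal negative charge and is joined to C9. C9 bears a methyl group and is double-bonded to C8, which bears two methyl groups. One of these is C4, and H4 sits on it.

On the right side, the former H4 stands on C10, which makes N5 a neutral amine nitrogen with a methyl group, and C4 has become a methylene end. H4-C4 breaks and H4-C10 forms. C4-C8 rises to a double bond, C9-C6 rises to a double bond, C8-C9 drops to a single bond, and N5-C10 drops to a single bond.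

As drawn, from left to right, this step is a [1,6] shift of hydrogen from a methyl group, cis to the dipole on the far carbon of the vinyl group, to the methylene end of a vinyl azomethine ylide, giving an N-methyl-1-aminodiene.

The saddle point and the minima on both sides were optimised at B3LYP-D3(BJ)/def2-SVP; every other level in this text is a single point on those structures. How high is the saddle point, and how far does that number differ from level to level? Here the level is B3LYP-D3(BJ)/def2-SVP in the gas phase, energies are told in electronic energy and a barrier is measured from the reactant at its lowest located minimum, save where something else is named. The step has a barrier of 1.8 kcal/mol at B3LYP-D3(BJ)/def2-SVP in the gas phase, in electronic energy, above the reactant at its lowest located minimum. Between its two ends the calculation finds a -30.9 kcal/mol reaction energy at B3LYP-D3(BJ)/def2-SVP in the gas phase, in electronic energy, between the reactant and the product, each at its lowest located minimum.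

What remains with the dispersion term taken away? These structures carry a barrier of 2.1 kcal/mol at B3LYP/def2-SVP//B3LYP-D3(BJ)/def2-SVP in the gas phase, in electronic energy, above the reactant at its lowest located minimum. The two ends come out with a -30.6 kcal/mol reaction energy at B3LYP/def2-SVP//B3LYP-D3(BJ)/def2-SVP in the gas phase, in electronic energy, between the reactant and the product, each at its lowest located minimum. At B3LYP-D3(BJ)/def2-SVP, in electronic energy, the D3(BJ) dispersion term moves the barrier, counted from the reactant at its lowest located minimum, by 0.3 kcal/mol: the two values count as about the same.

What does a change of basis set bring, to B3LYP/6-31G(d)? The saddle point stands at a barrier of 2.3 kcal/mol at B3LYP/6-31G(d)//B3LYP-D3(BJ)/def2-SVP in the gas phase, in electronic energy, above the reactant at its lowest located minimum. For the two ends there is a -31.4 kcal/mol reaction energy at B3LYP/6-31G(d)//B3LYP-D3(BJ)/def2-SVP in the gas phase, in electronic energy, between the reactant and the product, each at its lowest located minimum. Set against B3LYP-D3(BJ)/def2-SVP, B3LYP/6-31G(d)//B3LYP-D3(BJ)/def2-SVP moves the barrier, counted from the reactant at its lowest located minimum, by 0.5 kcal/mol: the two values count as about the same; both barriers are in electronic energy in the gas phase.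

What does M06-2X/6-311+G(d,p) give on the same structures? Here the step shows a barrier of 4.3 kcal/mol at M06-2X/6-311+G(d,p)//B3LYP-D3(BJ)/def2-SVP in the gas phase, in electronic energy, above the reactant at its lowest located minimum. Its two ends are separated by a -34.9 kcal/mol reaction energy at M06-2X/6-311+G(d,p)//B3LYP-D3(BJ)/def2-SVP in the gas phase, in electronic energy, between the reactant and the product, each at its lowest located minimum. Set against B3LYP-D3(BJ)/def2-SVP, M06-2X/6-311+G(d,p)//B3LYP-D3(BJ)/def2-SVP raises the barrier, counted from the reactant at its lowest located minimum, by 2.5 kcal/mol; both barriers are in electronic energy in the gas phase.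

Two levels remain, and they share a name up to the basis set. What does PBE0-D3(BJ)/def2-SVP give? The hydrogen shift has a barrier of 0.7 kcal/mol at PBE0-D3(BJ)/def2-SVP//B3LYP-D3(BJ)/def2-SVP in the gas phase, in electronic energy, above the reactant at its lowest located minimum. Reactant and product stand at a -31.1 kcal/mol reaction energy at PBE0-D3(BJ)/def2-SVP//B3LYP-D3(BJ)/def2-SVP in the gas phase, in electronic energy, between the reactant and the product, each at its lowest located minimum. Set against B3LYP-D3(BJ)/def2-SVP, PBE0-D3(BJ)/def2-SVP//B3LYP-D3(BJ)/def2-SVP lowers the barrier, counted from the reactant at its lowest located minimum, by 1.1 kcal/mol; both barriers are in electronic energy in the gas phase.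

And PBE0-D3(BJ)/def2-TZVP? The saddle point now stands at a barrier of 2.2 kcal/mol at PBE0-D3(BJ)/def2-TZVP//B3LYP-D3(BJ)/def2-SVP in the gas phase, in electronic energy, above the reactant at its lowest located minimum. Reactant and product come with a -30.8 kcal/mol reaction energy at PBE0-D3(BJ)/def2-TZVP//B3LYP-D3(BJ)/def2-SVP in the gas phase, in electronic energy, between the reactant and the product, each at its lowest located minimum. Set against B3LYP-D3(BJ)/def2-SVP, PBE0-D3(BJ)/def2-TZVP//B3LYP-D3(BJ)/def2-SVP moves the barrier, counted from the reactant at its lowest located minimum, by 0.4 kcal/mol: the two values count as about the same; both barriers are in electronic energy in the gas phase.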